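`Br[C:3]#[N+:7][O-:9].CC(=O)O[CH:1]=[C:6](C)C>>CC(=O)O[C@H:1]1[C:3](Br)=[N:7][O:9][C:6]1(C)C`

`Br[C:3]#[N+:7][O-:9].C[C:6](C)=[CH:1]C=O>>C[C:6]1(C)[O:9][N:7]=[C:3](Br)[C@H:1]1C=O`

As drawn, from left to right, either reaction is a 1,3-dipolar cycloaddition of a nitrile oxide to an alkene.

Common to both reactions is the nitrile oxide, in which bromine sits on C3, C3 is triple-bonded to N7, and N7 carries O9; the formal positive charge stands on N7 and the formal negative charge on O9. Also common is the double bond C1-C6 of the alkene partner, whose C6 end carries two methyl groups and whose C1 end carries one hydrogen and the group that varies. In the acetoxy member that group is an acetoxy group, bound to C1 through its ester oxygen. In the formyl member it is a formyl group, bound to C1 through its carbonyl carbon. Either group stands directly on C1, an atom that gains a bond. Two bonds form in both reactions: C3-C1 and O9-C6. No link between atoms is lost: C1-C6 drops to a single bond, and C3-N7 goes from a triple to a double bond. Each product is an uncharged five-membered ring of C1, C3, N7, O9 and C6, with bromine on C3 and two methyl groups on C6. C1 of that ring bears the acetoxy group in the product of the acetoxy member and the formyl group in the product of the formyl member.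

The geometries come from the gas phase for both media; electronic energy and the level B3LYP-D3(BJ)/def2-SVP hold for every barrier here; at 1.0 kcal/mol or less a gap counts as too close to call; a barrier means, for both members, the height above the separated molecules. In the gas phase the barrier is 6.6 kcal/mol for the acetoxy member and 5.5 kcal/mol for the formyl member, a gap of 1.1 kcal/mol with the formyl member as the lower. The acetoxy member comes to a barrier of 8.4 kcal/mol in a conductor-like polarizable continuum model of acetonitrile, the formyl member to one of 7.4 kcal/mol; the gap, 1.0 kcal/mol, is too close to call. The barriers move by +1.8 kcal/mol for the acetoxy member and by +1.9 kcal/mol for the formyl member between the gas phase and the conductor-like model of acetonitrile; with its sign, as the formyl member's barrier less the acetoxy member's, the gap reads -1.1 kcal/mol and then -1.0 kcal/mol: a move of 0.1 kcal/mol. With 781 pairs of 884 reactions of this class counted, a barrier's move has a median size of 1.6 kcal/mol, a gap's move one of 0.3 kcal/mol, and eight of ten gaps move by no more than 0.7 kcal/mol; counted over the 445 pairs whose gap is called in the gas phase: the same order in the conductor-like model of acetonitrile in 388, the other order in 1, too close to call in 56; this pair is among those counted. For a further pair of this class, the gap in the conductor-like model of acetonitrile is usually found within 0.7 kcal/mol of the gap in the gas phase; the barriers themselves move at least twice as far: 1.6 kcal/mol in the median against 0.3 kcal/mol; how true the continuum model is lies outside these numbers. Worked on this pair: a move of 0.1 kcal/mol, within the 0.7 kcal/mol that eight of ten keep; the formyl member has the lower barrier in the gas phase; in the conductor-like model of acetonitrile the two are too close to call.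

How often such an estimate holds was counted on some computed cases of the class; for further cases it may hold less often.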